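The first reaction is drawn as `C=[C:9]1[C:6](=C)C[C:2]#[C:15][NH:14]1>>C=[C-:9][NH+:14]=[C:15]=[C:2]1C[C:6]1=C`, and the second reaction as `C[CH:13](C(O)(O)[C:4](O)=[O:7])[OH:10]>>C[C:13](C(O)(O)[CH:4](O)[OH:7])=[O:10]`. Set side by side, how do the barrier of the ring-opening rearrangement of the six-membered cyclic alkyne and the barrier of the double hydrogen shift in the polyhydroxy acid stand to each other in electronic energy, and how in free energy?

The first reaction starts from a six-membered ring that holds one nitrogen and five carbons. Going round it, C9 is bonded to C6, C6 to a methylene carbon, that carbon to C2, C2 across a triple bond to C15, C15 to N14, and N14 back to C9. C9 and C6 each carry an exocyclic methylene group, and the two groups make up a conjugated diene on the ring. N14 bears a hydrogen and stands between the alkyne carbon C15 and the diene carbon C9. The other hydrogens sit on the two methylene ends and on the ring methylene carbon. In the rearrangement the bond C6-C2 forms and the bond C9-C6 breaks. The six-membered ring is gone, and a three-membered ring of C2, C6 and the former ring methylene carbon stands in its place, with C6 still carrying its exocyclic methylene group. C15-C2, a triple bond in the reactant, is a double bond in the product. A chain of cumulated double bonds now runs from the three-membered ring through C15 to N14, which carries a formal positive charge. C9 stands outside any ring, bonded to N14 and to its methylene group, and carries a formal negative charge. No hydrogen changes its partner anywhere in this drawing.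

The second reaction starts from an open chain of four carbons: a methyl group, C13, a carbon with two hydroxyl groups, and C4. C13 carries H13 and a hydroxyl group made of O10 and H10. C4 is the carbon of a carboxylic acid group, with its own hydroxyl group and the carbonyl oxygen O7. Hydrogens sit on the methyl carbon, on C13 and on every hydroxyl oxygen. Here the bond C13-H13 breaks and C4-H13 forms, and in the same way O10-H10 breaks and O7-H10 forms. C13-O10 rises to a double bond, and C4-O7 drops to a single bond. At the transition state the reacting atoms form a ring of six atoms, namely C13, H13, C4, O7, H10 and O10. The product has a ketone at C13, keeps the carbon with two hydroxyl groups, and ends in C4, which now bears the former H13, its old hydroxyl group and a new hydroxyl group made of O7 and the former H10. The carboxylic acid group of the start is gone, and the hydroxyl group at C13 with it.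

Read side by side, the two drawings share some ground and part on plain points. Both reorganise bonds within one fixed set of atoms. The first reaction has a ring at both ends, though not the same ring, and its heavy atoms are carbon and nitrogen; the second reaction has no ring at either end, and its heavy atoms are carbon and oxygen. The bonds exchanged in the first reaction join carbon to carbon, those in the second join hydrogen to carbon and to oxygen. The first product carries formal charges, and the second carries none. Turning to the pairing itself, one or more of the bonds that form or break in the second reaction end at a hydrogen atom, in the first reaction none does; both start from one molecule and end as one; the two are paired because their electronic barriers lie within 5.0 kcal/mol, their heavy atoms within three, they share no molecule and are not of one class.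

All barriers here stand at ωB97M-V/def2-TZVP on geometries from B3LYP-D3(BJ)/def2-SVP in the gas phase; each barrier is counted from the minimum at the reactant end of the path. Temperature 298.15 K; zero-point and thermal terms from a frequency calculation at B3LYP-D3(BJ)/def2-SVP. For the first reaction, in kcal/mol: 68.1 in electronic energy, 64.7 with zero-point energy, 64.9 as an enthalpy, 64.5 as a free energy (harmonic, 1 atm), 64.5 as a free energy (low modes after Grimme, 1 M). The barrier of the second reaction, kind by kind, in kcal/mol: 70.5 (electronic energy), 64.6 (with zero-point energy), 64.4 (enthalpy), 65.0 (free energy, harmonic, 1 atm), 64.8 (free energy, low modes after Grimme, 1 M). From 1 atm to 1 M neither free-energy barrier moves: in each reaction one species becomes one saddle point. Apart from the standard state, the last step moves the first reaction's barrier by about -0.1 and the second's by about -0.2 kcal/mol: the low modes' treatment after Grimme.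

In electronic energy the second reaction's barrier is the higher by 2.4 kcal/mol; in free energy (low modes after Grimme, 1 M) the two lie within 1.0 kcal/mol of each other: the gap has closed to within that mark. Zero-point energy changes the first reaction's barrier less the second's by +2.5, the step to enthalpy by +0.4, the step to free energy by -1.0 and the last step by +0.2 kcal/mol: +2.1 kcal/mol in all, from -2.4 kcal/mol in electronic energy to -0.3 kcal/mol in free energy (low modes after Grimme, 1 M); a plus raises the first reaction's barrier against the second's. Of the four steps zero-point energy moves the gap most; among pairs of this kind (a hydrogen at the changing bonds in one reaction alone; both from one molecule to one) chosen as this one is, computed alike, in which one step leads at all, it is that step in 74 of every 100; the parts of zero-point energy and of the step to free energy have opposite signs. With zero-point energy the second reaction's barrier changes by -5.9 and the first reaction's by -3.4 kcal/mol: the lower step is the second reaction's.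

The bond C13-H13 stands at the alcohol carbon of the open chain, between the methyl group and the carbon with two hydroxyl groups. The drawings show seven bonds to hydrogen at the start of the first reaction and eight at the start of the second. The first reaction has seven modes above 2,500 cm-1 in the reactant and seven at the saddle point; the second has eight and six; in both the first count equals the number of bonds to hydrogen atoms; C13-H13 and O10-H10, the two bonds to hydrogen that break in the second reaction, stand beside two such modes that are missing at its saddle point; the first reaction has no bond to hydrogen that breaks and keeps every such mode. The first reaction's zero-point step has -0.1 from the modes above 2,500 cm-1 and -3.3 kcal/mol from all other modes together, the second's -9.4 and +3.5 kcal/mol: the part of the modes above 2,500 cm-1 is the lower in the second reaction. As in 79 of 100 pairs of this kind, the reaction with a hydrogen among the atoms whose bonds form or break has the lower zero-point step; this share is counted over all pairs of the kind, and asks only which zero-point step is the lower. The modes above 2,500 cm-1 are the stretches of the bonds to hydrogen; in the second reaction the two bonds to hydrogen that break have no such stretch at the saddle point, and these stretches' zero-point energy comes off the barrier; of the gap of 9.3 kcal/mol that the modes above 2,500 cm-1 put between the two zero-point steps, all other modes together close 6.8 kcal/mol again.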